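The forecaster could see two drawn molecules, the product, the list of bonds that change and the shape of the approach; it could see no energy, no distance and no bond order. Here partner A is `[CH2:8]=[CH:5]/[CH:1]=[CH:9]/Br`, which bears C1, C5, C8 and C9, and partner B is `[CH2:6]=[CH:4]C(N)=O`, which bears C4 and C6. Partner A is a four-carbon chain, C9 to C1 to C5 to C8, with bromine on C9. Partner B is an alkene, C4 and C6, with the amide group on C4. The product `NC(=O)[C@H:4]1[CH2:6][CH2:8][CH:5]=[CH:1][C@H:9]1Br` is a six-membered ring. On the way there C8-C6 forms and C9-C4 forms. In the drawings C5-C1 rises to a double bond, while C8-C5, C1-C9 and C4-C6 drop to single bonds. At the transition state the reacting atoms form a ring of six atoms, endo, with the amide carbonyl group s-cis to the C4-C6 double bond.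

From these drawings the forecaster reasoned that the amide group would pull electron density out of the alkene of partner B. It thought that bromine would push and pull only weakly on partner A, so the electronic bias between the two should be moderate. The forecaster concluded that the barrier should be ordinary for a ring closure of this type.

On the two new bonds, the forecaster argued that C8 and C6 are both bare chain ends and could come close to each other at no cost. It reasoned that the polarisation of partner B would put the bigger orbital lobe on C6, and that C8 would be the more nucleophilic end of partner A. The contact of these two carbons was therefore expected to be the shorter one. The forecaster thought that the other contact, between the bromine-bearing C9 and the amide-bearing C4, would be less well paired electronically and should stay longer.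

As to where on the path the saddle point sits, the forecaster reasoned that the new bonds would still be long next to a finished single bond. It also pictured the carbon skeleton as already starting to bend toward the product, so it guessed a central transition state.

Now the calculation, geometry to begin with. The optimised saddle point has a single imaginary frequency of 455i cm-1, and it shows C8-C6 measuring 2.10 Å at the transition state. For this bare-ended contact, the forecast of 2.15 Å for C8-C6 was 0.05 Å too long, which counts as a hit. The bond between the two substituted carbons is next: the same structure has C9-C4 measuring 2.44 Å. The forecast of 2.42 Å for C9-C4 was 0.02 Å too short, which counts as a hit. For scale, the finished ring has C8-C6 measuring 1.53 Å at the product end of the path and C9-C4 measuring 1.54 Å.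

How much bonding do these distances carry? A word on definitions: the charges are IAO charges and the bond orders are of Wiberg's kind, in the IAO basis, at B3LYP-D3(BJ)/def2-SVP. Counted that way, C8-C6 has covered 44% of the way to its product bond order at the transition state, and C9-C4 has covered 26% of the way to its product bond order. The old double bonds of partner A appear with a C8-C5 bond order of 1.46 and a C1-C9 bond order of 1.53, and the middle of the chain with a C5-C1 bond order of 1.36. Over both new bonds, the two forming bonds have made 35% of their change in bond order on average. On the place of the saddle point along the path, the blind forecast that the transition state would be central does not hold: this is an early transition state.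

That leaves the energies, and their convention comes with them: what follows is electronic energy at ωB97X-D/def2-SVP on geometries from B3LYP-D3(BJ)/def2-SVP in the gas phase wherever nothing else is named, with each barrier counted from the separated molecules. The ring closure ends with a reaction energy in electronic energy between the separate, relaxed molecules of the two sides at ωB97X-D/def2-SVP//B3LYP-D3(BJ)/def2-SVP in the gas phase that comes to -54.5 kcal/mol. The climb that partner A and partner B have to make is a 13.5 kcal/mol barrier in electronic energy above the separated molecules at ωB97X-D/def2-SVP//B3LYP-D3(BJ)/def2-SVP in the gas phase. Against that number, the blind forecast of 22.5 kcal/mol for the barrier in electronic energy above the separated molecules at ωB97X-D/def2-SVP//B3LYP-D3(BJ)/def2-SVP in the gas phase was 9.0 kcal/mol too high. On the same geometries the more reliable ωB97M-V/def2-TZVP gives this step a reaction energy of -48.7 kcal/mol.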